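`C#C[C:1](C)=[O:7].[H]/N=[CH:3]/[NH2:6]`

In both reactions a carbonyl carbon, C1, bears a methyl group and takes up H3 from C3 of `[H]/N=[CH:3]/[NH2:6]`, while the carbonyl oxygen O7 takes up H6 from N6 of the same molecule. The bonds C1-H3 and O7-H6 form, C3-H3 and N6-H6 break, C1-O7 drops to a single bond and N6-C3 rises to a double bond. The reacting atoms form a ring of six atoms at the transition state. The one change is the other group on C1, an atom at which a new bond forms: an ethynyl group in `C#C[C:1](C)=[O:7]` and an amino group in `CC(N)=O`.

From these structures the forecaster reasoned that the amino nitrogen would push its lone pair into the carbonyl and leave C1 less electron-poor. It expected that reaching the transition state would mean disrupting this conjugation. The ethynyl group was thought to offer no lone pair and to pull density away from C1. That should make the carbonyl carbon more electrophilic and, the forecaster mistakenly supposed, the oxygen readier to accept a proton, though the amide's oxygen is in fact the more basic one. The forecaster concluded that the ethynyl member would have the lower barrier, and it guessed how wide the gap would be.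

In the calculation, the level is ωB97M-V/def2-TZVP//B3LYP-D3(BJ)/def2-SVP in the gas phase and the energies are given in electronic energy, unless something else is named; a barrier is counted from the complex of the two partners. On the order of the two members, the blind forecast that the ethynyl member would have the lower barrier holds: the barrier in electronic energy above the complex of the two partners at ωB97M-V/def2-TZVP//B3LYP-D3(BJ)/def2-SVP in the gas phase for the amino member, 65.9 kcal/mol, is higher than that for the ethynyl member, 53.1 kcal/mol. The blind forecast of 8.0 kcal/mol for the gap by which the ethynyl member would lie below the other, both barriers taken in electronic energy above the complex of the two partners at ωB97M-V/def2-TZVP//B3LYP-D3(BJ)/def2-SVP in the gas phase, came out 4.8 kcal/mol too small. Read from one member to the other, the barrier in electronic energy above the complex of the two partners at ωB97M-V/def2-TZVP//B3LYP-D3(BJ)/def2-SVP in the gas phase of the ethynyl member lies 12.8 kcal/mol below that of the amino member.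

What separates the two transition states is the next question. In describing them, the charges are IAO charges and the bond orders are of Wiberg's kind, in the IAO basis, at B3LYP-D3(BJ)/def2-SVP. The search starts at the atom that bears the changed group. That atom is C1, and H3 travels to it from C3. The two members are about the same in the share of its change in bond order that C1-H3 has made, the share of its change in bond order that C3-H3 has made, the charge on H3, the charge on C3, the charge on H6 and the charge on O7, all at the transition state. The other moving atom is H6, on its way from N6 to O7, and its two bonds come next. The share of its change in bond order that O7-H6 has made at the transition state of the ethynyl member, 51%, is smaller than that at the transition state of the amino member, 70%, and the share of its change in bond order that N6-H6 has made at the transition state of the amino member, 70%, is larger than that at the transition state of the ethynyl member, 50%.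

Then comes the balance of the bonds inside each transition state, beginning with the amino case. O7-H6 is further along than C1-H3 at the transition state of the amino member, and O7-H6 is further along than C3-H3 at the transition state of the amino member. N6-H6 is further along than C3-H3 at the transition state of the amino member, and at the transition state of the amino member, N6-H6 and O7-H6 are about equally far along. The ethynyl case has its own comparison for H6: at the transition state of the ethynyl member, O7-H6 and N6-H6 are about equally far along.

The charges on C1 and N6 remain to be compared. The charge on C1 at the transition state of the ethynyl member, 0.23 e, is more negative than that at the transition state of the amino member, 0.34 e, and the charge on N6 at the transition state of the amino member, -0.52 e, is more negative than that at the transition state of the ethynyl member, -0.46 e.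

At the end of the path stands `C#CC(C)O` or `CC(N)O`, in each case beside `N=C=N`. For these two ends of the path, the reaction energy in electronic energy between the minima at the two ends of the path at ωB97M-V/def2-TZVP//B3LYP-D3(BJ)/def2-SVP in the gas phase for the ethynyl member, 7.8 kcal/mol, is lower than that for the amino member, 27.4 kcal/mol.

Does the share of its change that O7-H6 has made go along with the barrier in this pair?

In this pair the lower barrier in electronic energy above the complex of the two partners at ωB97M-V/def2-TZVP//B3LYP-D3(BJ)/def2-SVP in the gas phase goes with the smaller share of its change in bond order that O7-H6 has made at the transition state.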